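`Cl[C:5]#[N+:6][N-:1]c1ccccc1.CS[C:2]#[C:7]C`

A chlorine atom sits on C5 and a phenyl ring sits on N1 of the nitrile imine, whose three-atom chain runs from C5 through N6 to N1. As drawn, C5 is joined to N6 by a triple bond, N6 carries a formal positive charge and N1 a formal negative charge. N6 bears no substituent. The partner is an alkyne whose triple bond joins C2 and C7. C2 bears a sulfur atom that carries a methyl group, and C7 bears a methyl group directly. Neither alkyne carbon carries a hydrogen. The reaction as drawn is `Cl[C:5]#[N+:6][N-:1]c1ccccc1.CS[C:2]#[C:7]C>>CS[c:2]1[n:1](-c2ccccc2)[n:6][c:5](Cl)[c:7]1C`. The labels show how the two ends meet: the chlorine-bearing carbon C5 bonds to the methyl-bearing carbon C7, and the phenyl-bearing nitrogen N1 bonds to the sulfur-bearing carbon C2. C5-C7 forms and N1-C2 forms, so two new bonds arise in the same step. The chain and the alkyne thereby close a five-membered ring, and the product is a pyrazole. Around this ring N1 stands next to N6, N6 next to C5, C5 next to C7, C7 next to C2, and C2 next to N1. The chlorine stays on C5, the phenyl ring on N1, the sulfur on C2 and the methyl group on C7, and no bond to these groups changes. The methyl group on C7 thus stands between the chlorine-bearing and the sulfur-bearing ring carbons. The product is drawn with no formal charges. At the saddle point the reacting atoms form a ring of five atoms: C5, N6, N1, C2 and C7.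

Each number in a solvent rests on single points at the gas-phase geometries, in electronic energy at B3LYP-D3(BJ)/def2-SVP, and is set against the gas phase; the barrier is counted from the complex of the two partners; up to 0.5 kcal/mol counts as about the same. The calculation finds a barrier of 8.8 kcal/mol in the gas phase. For acetonitrile, the conductor-like model raises the barrier by 0.7 kcal/mol; SMD raises it by 0.4 kcal/mol: the second counts as about the same as in the gas phase. For toluene, the conductor-like model raises the barrier by 0.4 kcal/mol; SMD lowers it by 0.1 kcal/mol: both count as about the same as in the gas phase. In the conductor-like model the barrier comes out about the same in acetonitrile and in toluene: 0.3 kcal/mol apart. Charges are IAO charges. The labelled atoms are C5, N6 and N1 of the nitrile imine and C2 and C7 of the alkyne; at them C5-C7 and N1-C2 form, and the triple bonds C5-N6 and C7-C2 become ring bonds of the pyrazole. The labelled atoms bear 0.17 e less charge, whatever its sign, at the transition state than at the reactant end of the path. In every 100 steps computed alike whose labelled atoms bear over 0.10 e less charge, signs aside, at the transition state, acetonitrile in the conductor-like model lowers the barrier in 31, raises it in 33 and leaves it about the same in 36: this step belongs to the 33 with the higher barrier; in SMD acetonitrile leaves this step's barrier about the same.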